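`C[Si](C)(C)C[N@H+:8](C)[BH3-:3].O=[C:4]=[O:6]`

What does exchanging the (trimethylsilyl)methyl group on N8 for an isopropyl group do to the barrier of the reaction between an amine-borane and carbon dioxide?

In both members N8 carries the hydrogen H8, a methyl group and the boron B3, and B3 carries H3. The one difference is the further group on N8: (trimethylsilyl)methyl in one member, isopropyl in the other. The two reactions are drawn as `C[Si](C)(C)C[N@H+:8](C)[BH3-:3].O=[C:4]=[O:6]>>C[Si](C)(C)C[N:8](C)[BH2:3].O=[CH:4][OH:6]` and `CC(C)[N@H+:8](C)[BH3-:3].O=[C:4]=[O:6]>>CC(C)[N:8](C)[BH2:3].O=[CH:4][OH:6]`. The varied group therefore sits on an atom that loses a bond, and next to boron. In each member H8-N8 and B3-H3 break, and H8-O6 and H3-C4 form.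

The forecaster reasoned that the branching of the isopropyl group at the carbon on N8 would cost room in the cyclic transition state. The forecaster judged that the silicon of the other group, one bond further out, would leave more room around N8. It reasoned that the carbon-silicon bond would pass electron density to boron and make H3 a better hydride donor toward C4. It argued that the silyl group would offer dispersion contact with the incoming carbon dioxide. The forecaster expected the (trimethylsilyl)methyl member to have the lower barrier, and it guessed a size for the gap.

Unless the sentence names something else, read every energy as electronic energy at ωB97M-V/def2-TZVP on geometries from B3LYP-D3(BJ)/def2-SVP in the gas phase and every barrier as measured from the separated molecules. The blind forecast that the (trimethylsilyl)methyl member would have the lower barrier does not hold: the barrier in electronic energy above the separated molecules at ωB97M-V/def2-TZVP//B3LYP-D3(BJ)/def2-SVP in the gas phase for the isopropyl member, 22.8 kcal/mol, is lower than that for the (trimethylsilyl)methyl member, 25.1 kcal/mol. As for the size of the gap, the blind forecast of 1.0 kcal/mol for the gap by which the (trimethylsilyl)methyl member would lie below the other, both barriers taken in electronic energy above the separated molecules at ωB97M-V/def2-TZVP//B3LYP-D3(BJ)/def2-SVP in the gas phase, came out 3.3 kcal/mol too large. In the calculation, the barrier in electronic energy above the separated molecules at ωB97M-V/def2-TZVP//B3LYP-D3(BJ)/def2-SVP in the gas phase of the isopropyl member lies 2.3 kcal/mol below that of the (trimethylsilyl)methyl member.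

Now the two transition states. Bond orders are Wiberg bond orders in the IAO basis, at B3LYP-D3(BJ)/def2-SVP. The varied group stands on N8. The next bonds to ask about are those at H8. At the transition state of the (trimethylsilyl)methyl member, H8-O6 and H8-N8 are about equally far along, and at the transition state of the isopropyl member, H8-O6 and H8-N8 are about equally far along.

Then come the bonds at H3, set against H8-N8. H3-C4 is further along than H8-N8 at the transition state of the (trimethylsilyl)methyl member, and H3-C4 is further along than H8-N8 at the transition state of the isopropyl member. For the bond that H3 leaves, B3-H3 is further along than H8-N8 at the transition state of the (trimethylsilyl)methyl member. Taking the two bonds at H3 with each other, H3-C4 and B3-H3 are about equally far along at the transition state of the (trimethylsilyl)methyl member, and at the transition state of the isopropyl member, B3-H3 and H3-C4 are about equally far along.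

Bond by bond, the two members are about the same in the mean share of their change in bond order that the four forming and breaking bonds have made, the share of its change in bond order that H8-O6 has made, the share of its change in bond order that H3-C4 has made, the share of its change in bond order that H8-N8 has made, the share of its change in bond order that B3-H3 has made and the synchronicity, all at the transition state.

Where the step ends, the reaction energy in electronic energy between the separate, relaxed molecules of the two sides at ωB97M-V/def2-TZVP//B3LYP-D3(BJ)/def2-SVP in the gas phase for the isopropyl member, 1.4 kcal/mol, is lower than that for the (trimethylsilyl)methyl member, 3.4 kcal/mol.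

For the level of the geometries, the barrier in electronic energy above the separated molecules at B3LYP-D3(BJ)/def2-SVP in the gas phase for the (trimethylsilyl)methyl member, 16.6 kcal/mol, and that for the isopropyl member, 15.7 kcal/mol, are about the same.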